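Which bonds change in this step, and what correction does its barrier carry? The reaction as drawn is `N#CC[N+:3](=[CH2:5])[CH-:2][C:7]1=[C:9]([CH3:4])CCCC1>>N#CC[N:3]([CH3:5])/[CH:2]=[C:7]1/CCCC[C:9]1=[CH2:4]`. The step drawn here, read from left to right, is a [1,6] shift of hydrogen from a methyl group, cis to the dipole on the far carbon of the vinyl group, to the methylene end of a vinyl azomethine ylide, giving an N-methyl-1-aminodiene. In the reactant, N3 carries the formal positive charge and bears three groups: a cyanomethyl group, the methylene carbon C5 through a double bond, and C2, which carries the formal negative charge and one hydrogen. C2 is bonded to C7, a member of a six-membered carbon ring. C7 is joined by the ring double bond to C9, and C9 bears the methyl carbon C4, which holds H4. In the step, H4-C4 breaks and H4-C5 forms. C4-C9 rises to a double bond and C7-C2 rises to a double bond, while C9-C7 drops to a single bond and N3-C5 drops to a single bond. The product carries no formal charges: C5 is now a methyl group on N3, C4 is a methylene group on C9, and both new double bonds stand outside the ring. One level throughout, B3LYP-D3(BJ)/def2-SVP, gas phase, geometries and harmonic frequencies included; in this class one molecule passes through the saddle point; each barrier is taken from the reactant at its lowest located minimum. At absolute zero the vibrations still hold energy, the zero-point energy; its change up to the saddle point corrects the electronic barrier. This step's barrier goes from 4.4 kcal/mol in electronic energy to 2.7 kcal/mol with zero-point energy: by -1.7 kcal/mol. 127 steps counted for the class: a median correction of -1.6 kcal/mol, four in five between -2.1 kcal/mol and -1.2 kcal/mol; this step's correction lies inside that range. To estimate a further step of this class, take 1.6 kcal/mol off its electronic barrier and expect to be within 0.5 kcal/mol, as for at least four in five counted steps. Here: 4.4 kcal/mol less 1.6 kcal/mol leaves 2.8 kcal/mol, against 2.7 kcal/mol computed: 0.1 kcal/mol apart, inside the margin.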